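A: Take the bonds in `O=[C:7]1[CH:3]=[C:5](C(F)(F)F)[C@@H:8]1C1CC1`: C7-C8 has to break, and no bond has to form between atoms that stand apart.

B: That opens the four-membered ring. What stands on it?

A: The trifluoromethyl group stands on C5 and the cyclopropyl group on C8, while C7 is the carbonyl carbon. C3 and C8 each carry one hydrogen.

B: And the bonds that stay in place?

A: C7-C3 rises to a double bond. C5-C8 rises to a double bond too, and C3-C5 drops to a single bond. The open chain then runs C7, C3, C5, C8.

B: Then where is the fork? Every one of those changes looks the same on any route out of this ring.

A: The fork lies in the name of the new alkene. Written out, the reaction on one path is `O=[C:7]1[CH:3]=[C:5](C(F)(F)F)[C@@H:8]1C1CC1>>O=[C:7]=[CH:3]/[C:5](C(F)(F)F)=[CH:8]/C1CC1`, and it ends in the Z-alkene `O=[C:7]=[CH:3]/[C:5](=[CH:8]/C1CC1)C(F)(F)F`. The other path ends in the E-alkene `O=[C:7]=[CH:3]/[C:5](=[CH:8]\C1CC1)C(F)(F)F`. The two products have the same bonds and differ in the arrangement about C5-C8.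

B: So two questions are open. How long is the breaking bond at each saddle point, and how high is each barrier above the one reactant?

A: Follow the Z-alkene path to its saddle point. The optimised structure has C7-C8 at 2.09 Å at the Z-alkene transition state.

B: And on the other path?

A: The E-alkene saddle point has C7-C8 at 2.10 Å at the E-alkene transition state.

B: Now the energies. What convention do they follow?

A: Here the level is ωB97M-V/def2-TZVP//B3LYP-D3(BJ)/def2-SVP in the gas phase, energies are told in electronic energy and a barrier is measured from the reactant at its lowest located minimum, save where something else is named.

B: Good. What are the two barriers, then?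

A: From the E-alkene path to the Z-alkene path the barrier in electronic energy above the reactant at its lowest located minimum at ωB97M-V/def2-TZVP//B3LYP-D3(BJ)/def2-SVP in the gas phase goes down by 4.6 kcal/mol, from 31.8 kcal/mol to 27.2 kcal/mol.

B: And the verdict between the two?

A: The Z-alkene path is favoured over the E-alkene path, of the paths computed.

B: Now what sets the two saddle points apart. Start with the breaking bond, side by side.

A: C7-C8 at the E-alkene transition state, 2.10 Å, and that bond at the Z-alkene transition state, 2.09 Å, are about the same.

B: How far along the path does each saddle point stand?

A: For that measure, the bond orders are of Wiberg's kind, in the IAO basis, at B3LYP-D3(BJ)/def2-SVP, and the transition state is central in both paths.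

B: Turn to the two ends of the paths. How do the products compare with each other?

A: The reaction energy in electronic energy between the reactant and the product, each at its lowest located minimum at ωB97M-V/def2-TZVP//B3LYP-D3(BJ)/def2-SVP in the gas phase on the E-alkene path, -5.5 kcal/mol, is lower than that on the Z-alkene path, -2.5 kcal/mol.

B: One last question. What do the barriers look like at the level used for the geometries?

A: The barrier in electronic energy above the reactant at its lowest located minimum at B3LYP-D3(BJ)/def2-SVP in the gas phase on the Z-alkene path, 23.4 kcal/mol, is lower than that on the E-alkene path, 28.7 kcal/mol.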